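`CC(C)(C)[N:4]=[N+:8]=[N-:5].C[C:6]#[C:9]Br`

On seeing the two structures, the forecaster thought of a ring closure in which the three nitrogens of one molecule would join the two triple-bonded carbons of the other in a single event. The forecaster reasoned that both new bonds should close in the same event. It reasoned that the payoff of the finished ring would arrive only once those bonds are closed, so the saddle point should sit in the middle of the path.

For the bond lengths the forecaster argued from the substituents. It reasoned that the tert-butyl group on N4 would end up beside the methyl group on C6, and that this should push the N4-C6 contact outward. The forecaster judged that the bromine should make C9 the more electrophilic carbon of the triple bond, so that the terminal nitrogen N5 could come closer to it. For the barrier, the forecaster pictured an internal alkyne with weak activation and an alkyl azide as a sluggish pairing, and it expected a correspondingly tall climb from the complex of the two.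

Now to the structures themselves. The drawn reaction is `CC(C)(C)[N:4]=[N+:8]=[N-:5].C[C:6]#[C:9]Br>>CC(C)(C)[n:4]1[n:8][n:5][c:9](Br)[c:6]1C`. To fix the names, partner A is `CC(C)(C)[N:4]=[N+:8]=[N-:5]`, which bears N4, N5 and N8, and partner B is `C[C:6]#[C:9]Br`, which bears C6 and C9. Two bonds form, N4-C6 and N5-C9, and the drawn product `C[c:6]1[c:9](Br)[n:5][n:8][n:4]1C(C)(C)C` carries the tert-butyl group on N4, the methyl group on C6 and the bromine on C9. At the saddle point the reacting atoms form a ring of five atoms, and the optimised structure there has a single imaginary frequency of 403i cm-1.

What does the geometry look like at that point? On the side of the tert-butyl and methyl groups, the calculation finds N4-C6 measuring 2.29 Å at the transition state. For this contact, the forecast of 2.30 Å for N4-C6 came out 0.01 Å too long, which counts as a hit. On the bromine side the optimised saddle point has N5-C9 measuring 2.12 Å. The forecast of 2.15 Å for N5-C9 came out 0.03 Å too long, which counts as a hit. At the far end these contacts become ordinary ring bonds, with N4-C6 measuring 1.37 Å at the product end of the path and N5-C9 measuring 1.35 Å.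

The height of the climb comes next, and it needs a convention: unless something else is named, an energy here is an electronic energy at ωB97M-V/def2-TZVP on geometries from B3LYP-D3(BJ)/def2-SVP in the gas phase, and a barrier is counted from the complex of the two partners. From that starting point the computed path shows a 27.0 kcal/mol barrier in electronic energy above the complex of the two partners at ωB97M-V/def2-TZVP//B3LYP-D3(BJ)/def2-SVP in the gas phase. Set against this number, the blind forecast of 28.0 kcal/mol for the barrier in electronic energy above the complex of the two partners at ωB97M-V/def2-TZVP//B3LYP-D3(BJ)/def2-SVP in the gas phase came out 1.0 kcal/mol too high, which counts as a hit. The far side of the path ends with a reaction energy in electronic energy between the minima at the two ends of the path at ωB97M-V/def2-TZVP//B3LYP-D3(BJ)/def2-SVP in the gas phase that comes to -70.6 kcal/mol.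

The remaining question is how far the bonding has come at the top of the climb. A word on the bookkeeping: the bond orders are of Wiberg's kind, in the IAO basis and the charges are IAO charges, at B3LYP-D3(BJ)/def2-SVP. By that count the saddle point has N4-C6 with a bond order of 0.25 at the transition state and N5-C9 with a bond order of 0.31. Expressed as progress, the two forming bonds have made 22% of their change in bond order on average. As to where the saddle point lies along the path, the blind forecast that the transition state would be central does not hold: the saddle point is early.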